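`CC[C:5]#[N+:4][O-:2].O=C1C=CC(=O)[CH:1]=[C:9]1Cl`

Five atoms make up the ring in which the bonds change: C5, N4 and O2 from one molecule, C1 and C9 from the other. The open-chain molecule, `CC[C:5]#[N+:4][O-:2]`, has an ethyl group on C5. C5 is triple-bonded to N4, and N4 is joined by a single bond to O2, with a formal positive charge on N4 and a formal negative charge on O2. The other molecule, `O=C1C=CC(=O)[C:9](Cl)=[CH:1]1`, is a chloroquinone: a six-membered carbon ring with two carbonyl groups at opposite positions and two carbon-carbon double bonds. C1 and C9 are the two ends of one of those double bonds. C9 carries the chlorine atom and C1 carries a hydrogen atom, and each of the two stands next to its own carbonyl group. The second ring double bond joins the two remaining ring carbons, each with a hydrogen atom, and lies between the carbonyl groups on the other side of the ring.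

In the reaction C5-C1 forms, joining the chain carbon to the hydrogen-bearing ring carbon, and O2-C9 forms, joining the chain oxygen to the chlorine-bearing ring carbon. C1-C9 drops to a single bond, and C5-N4 goes from a triple to a double bond. The product, `CC[C:5]1=[N:4][O:2][C@:9]2(Cl)C(=O)C=CC(=O)[C@H:1]12`, has two fused rings: the new five-membered ring of C5, N4, O2, C9 and C1 shares its C1-C9 edge with the old six-membered ring. The ethyl group stays on C5. C9 keeps its chlorine atom and now holds O2, C1 and one carbonyl carbon. C1 keeps its hydrogen atom and now holds C5, C9 and the other carbonyl carbon. Both carbonyl groups and the second ring double bond stand in the six-membered ring as they did in the quinone.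

54 reactions that we have computed ourselves make up a card of this reaction's class: each, as drawn, a 1,3-dipolar cycloaddition of a nitrile oxide to an alkene, each with a path that joins its two ends; all of them pair a nitrile oxide with a doubly activated cyclic alkene; of this reaction the same holds, and the card was counted without it. A barrier counts from the separated molecules; all energies are electronic, at ωB97M-V/def2-TZVP//B3LYP-D3(BJ)/def2-SVP in the gas phase. From 5.1 kcal/mol to 12.6 kcal/mol run the middle eight tenths of the card's barriers; their median, 7.4 kcal/mol, is what the card estimates for this reaction. With each member left out in turn, the median of the others misses its barrier by 2.3 kcal/mol on the mean and comes within two kcal/mol for 56% of them. This reaction's calculated barrier is 7.8 kcal/mol. Against the card's middle eight tenths this barrier lies inside the span. At 0.4 kcal/mol too low, the estimate's miss is smaller than the card's mean error of 2.3 kcal/mol. At the saddle point, C5-C1 measures 2.11 Å to 2.24 Å in eight of ten of the card's reactions; the estimate, their median, is 2.16 Å, the calculated length 2.09 Å, 0.07 Å apart; O2-C9 measures 2.20 Å to 2.38 Å in eight of ten of the card's reactions; the estimate, their median, is 2.29 Å, the calculated length 2.31 Å, 0.02 Å apart. O2-C9 is the longer of the two forming bonds in the card's estimate and in the calculation alike. By how far its bonds have changed, this is an early transition state.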